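`[c:5]1([O-:3])c(C(C)(C)C)cc(C)c(c1C)Cc1ncc[nH]1.[CH3:2][Cl:4]`

What does it take for O3 to pull C2 away from Cl4? I write the step down, labels and all: `[c:5]1([O-:3])c(C(C)(C)C)cc(C)c(c1C)Cc1ncc[nH]1.[CH3:2][Cl:4]>>[c:5]1(c(C(C)(C)C)cc(C)c(Cc2ncc[nH]2)c1C)[O:3][CH3:2].[Cl-:4]`. The drawing shows an SN2 attack on an alkyl halide by an aryloxide.

I read the bonds off the drawing. O3-C2 forms. C2-Cl4 breaks. That makes two bonds, one of each kind. C2 is a methyl carbon: three hydrogens and the chlorine, nothing else. So the attacked carbon carries no other group. O3 sits on the ring carbon C5 and bears the negative charge. I check the neighbours of C5. One ring neighbour carries a tert-butyl group. The other carries a methyl group. Further round the six-membered ring, a methylene links to a five-membered ring with two nitrogens. That ring is drawn the same on both sides of the arrow, so I put it aside. On the right I see a neutral ether and a chloride ion.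

I set my questions down. What do the two bonds look like at the saddle point? Where does O3 stand relative to Cl4? Which partner gives electrons? What does the step cost?

I take the lengths. The saddle point has lengths of 2.03 Å for O3-C2 and 2.24 Å for C2-Cl4 in the transition state. For scale, I set the reactant beside it, with C2-Cl4 measuring 1.80 Å in the path's first minimum. The product has O3-C2 measuring 1.43 Å at the end of the path.

Now I fix a meaning: bond orders (Wiberg) and charges were computed with GFN2-xTB. The saddle point carries O3-C2 with a bond order of 0.38 in the transition state and C2-Cl4 with a bond order of 0.49. C5-O3 is drawn single on both sides of the arrow. What does its bond order say? The computation returns C5-O3 with a bond order of 1.25.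

Where is O3, then, relative to Cl4? The optimised structure has O3-C2-Cl4 at 175° at the transition state.

I turn to the electrons. The substrate has given up charge at the transition state, and the chloromethane has taken up charge at the transition state.

One question remains. The origin of both geometries and energies is the neural network potential OrbMol v2. Barriers start from the complex of both partners, in gas-phase electronic energy, unless noted. What does the step cost? I arrive at a barrier of 16.2 kcal/mol. The path began from a single starting conformer. The potential approximates ωB97M-V with def2-TZVPD.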